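Let us start with what stands on the board: `CN(C)[C:2](=[CH2:3])[O:7][CH2:4]/[CH:8]=[CH:5]/Cl`. C2 bears a dimethylamino group, the methylene C3 through a double bond, and O7. O7 is joined to the methylene C4, C4 to C8, and C8 through a double bond to C5, which bears the chlorine. To arrive at `CN(C)[C:2]([CH2:3][C@@H:5](Cl)[CH:8]=[CH2:4])=[O:7]`, C3-C5 forms and O7-C4 breaks. C2-O7 rises to a double bond, C4-C8 rises to a double bond, C3-C2 drops to a single bond, C8-C5 drops to a single bond. The reacting atoms make a ring of six atoms at the transition state, and its shape is a boat.

What would one say with no computer at hand? The forecaster reasoned that the dimethylamino group pushes electron density toward C3 and spreads developing positive character at C2 onto nitrogen, so that O7-C4 should loosen easily. It expected a chair to pass readily, and it thought that a boat would cost extra through eclipsing and flagpole contacts. The chlorine on C5 was expected to add a further penalty. For the reaction energy the forecaster argued that gaining an amide carbonyl and a new carbon-carbon bond should release much energy. It thought that the change of alkene substitution and the chlorine leaving the double bond would offset part of this.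

Now we need a convention: what follows is electronic energy at ωB97M-V/def2-TZVP on geometries from B3LYP-D3(BJ)/def2-SVP in the gas phase wherever nothing else is named, with each barrier counted from the reactant at its lowest located minimum. For the boat saddle point we then write down a barrier in electronic energy above the reactant at its lowest located minimum at ωB97M-V/def2-TZVP//B3LYP-D3(BJ)/def2-SVP in the gas phase that comes to 28.0 kcal/mol. On the height of that climb, the blind forecast of 29.0 kcal/mol for the barrier in electronic energy above the reactant at its lowest located minimum at ωB97M-V/def2-TZVP//B3LYP-D3(BJ)/def2-SVP in the gas phase was 1.0 kcal/mol too high, which counts as a hit. The blind forecast of -24.0 kcal/mol for the reaction energy in electronic energy between the separate, relaxed molecules of the two sides at ωB97M-V/def2-TZVP//B3LYP-D3(BJ)/def2-SVP in the gas phase was 10.0 kcal/mol too high.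

Next we walk through the kinds of energy. With the vibrational ground state included, going from electronic energy to electronic energy with zero-point energy at B3LYP-D3(BJ)/def2-SVP in the gas phase lowers the barrier, counted from the reactant at its lowest located minimum, by 1.2 kcal/mol. One step on, going from electronic energy to enthalpy at B3LYP-D3(BJ)/def2-SVP in the gas phase lowers the barrier, counted from the reactant at its lowest located minimum, by 1.6 kcal/mol. The free energy of activation is the free energy of the saddle point minus the free energy of the reactant. For the saddle point on our board we write a barrier in free energy (harmonic, 1 atm) above the reactant at its lowest located minimum at ωB97M-V/def2-TZVP//B3LYP-D3(BJ)/def2-SVP in the gas phase that comes to 28.0 kcal/mol. Treating the soft vibrations differently, we obtain a barrier in free energy (low modes after Grimme, 1 atm) above the reactant at its lowest located minimum at ωB97M-V/def2-TZVP//B3LYP-D3(BJ)/def2-SVP in the gas phase that comes to 27.6 kcal/mol, and with the other standard state there is a barrier in free energy (low modes after Grimme, 1 M) above the reactant at its lowest located minimum at ωB97M-V/def2-TZVP//B3LYP-D3(BJ)/def2-SVP in the gas phase that comes to 27.6 kcal/mol.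

Last we change the level and leave the geometries alone: keeping the structures of the saddle point and of the minima on both sides as B3LYP-D3(BJ)/def2-SVP gave them, the barrier in electronic energy above the reactant at its lowest located minimum in the gas phase is 21.4 kcal/mol at B3LYP-D3(BJ)/def2-SVP, 25.3 kcal/mol at B3LYP/6-31G(d), 20.5 kcal/mol at B3LYP-D3(BJ)/6-31G(d) and 28.0 kcal/mol at ωB97M-V/def2-TZVP. Against the geometry's own level, going from B3LYP-D3(BJ)/def2-SVP to B3LYP/6-31G(d)//B3LYP-D3(BJ)/def2-SVP, in electronic energy in the gas phase, raises the barrier, counted from the reactant at its lowest located minimum, by 3.9 kcal/mol. For the remaining small-basis variant, going from B3LYP-D3(BJ)/def2-SVP to B3LYP-D3(BJ)/6-31G(d)//B3LYP-D3(BJ)/def2-SVP, in electronic energy in the gas phase, moves the barrier, counted from the reactant at its lowest located minimum, by 0.9 kcal/mol, which counts as about the same.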